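`C[C:9](C)=[N+:7]=[N-:6].C/[CH:5]=[CH:2]/C`

Five atoms make up the ring in which everything changes at the saddle point: C9, N7 and N6 from one molecule, C2 and C5 from the other. The three-atom piece belongs to `C[C:9](C)=[N+:7]=[N-:6]`, where C9 carries two methyl groups, N7 is drawn with the positive formal charge and the terminal N6 with the negative one. The two-atom piece is the double bond of `C/[CH:5]=[CH:2]/C`, with one methyl group on each of C5 and C2, on opposite sides of the double bond.

Reading the drawn structures forward: C9-C5 forms and N6-C2 forms, two new bonds in the same step. C9-N7 drops to a single bond, and C5-C2 drops to a single bond as well. What comes out is `C[C:9]1(C)[N:7]=[N:6][C@H:2](C)[C@H:5]1C`, a five-membered ring that keeps a nitrogen-nitrogen double bond and has four methyl groups on its three carbons.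

Note to self on how the data were made. The saddle point and the minima on both sides were optimised at B3LYP-D3(BJ)/def2-SVP in the gas phase; every other level named below is a single point on those structures.

Questions to keep open while reading on. How high is the barrier at the geometry's own level? What does each other level make of the same saddle point? How big is each shift, and which way does it go?

Convention before any energy: unless something else is named, an energy here is an electronic energy at B3LYP-D3(BJ)/def2-SVP in the gas phase, and a barrier is counted from the separated molecules.

For the climb from the two free molecules, the optimisation level itself yields a 12.2 kcal/mol barrier in electronic energy above the separated molecules at B3LYP-D3(BJ)/def2-SVP in the gas phase. Going through the other levels by name, the next entry is a 16.9 kcal/mol barrier in electronic energy above the separated molecules at M06-2X/def2-TZVP//B3LYP-D3(BJ)/def2-SVP in the gas phase. After that I have a 13.6 kcal/mol barrier in electronic energy above the separated molecules at PBE0-D3(BJ)/def2-TZVP//B3LYP-D3(BJ)/def2-SVP in the gas phase. Then there is a 15.3 kcal/mol barrier in electronic energy above the separated molecules at ωB97M-V/def2-TZVP//B3LYP-D3(BJ)/def2-SVP in the gas phase. The remaining level comes out with a 15.2 kcal/mol barrier in electronic energy above the separated molecules at ωB97X-D/def2-SVP//B3LYP-D3(BJ)/def2-SVP in the gas phase.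

Reaction energies, same order of levels. The geometry's own level has a reaction energy in electronic energy between the separate, relaxed molecules of the two sides at B3LYP-D3(BJ)/def2-SVP in the gas phase that comes to -35.2 kcal/mol. Next stands a reaction energy in electronic energy between the separate, relaxed molecules of the two sides at M06-2X/def2-TZVP//B3LYP-D3(BJ)/def2-SVP in the gas phase that comes to -38.8 kcal/mol. Then comes a reaction energy in electronic energy between the separate, relaxed molecules of the two sides at PBE0-D3(BJ)/def2-TZVP//B3LYP-D3(BJ)/def2-SVP in the gas phase that comes to -40.9 kcal/mol. After it I note a reaction energy in electronic energy between the separate, relaxed molecules of the two sides at ωB97M-V/def2-TZVP//B3LYP-D3(BJ)/def2-SVP in the gas phase that comes to -42.9 kcal/mol. The list closes with a reaction energy in electronic energy between the separate, relaxed molecules of the two sides at ωB97X-D/def2-SVP//B3LYP-D3(BJ)/def2-SVP in the gas phase that comes to -43.1 kcal/mol.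

Now the shifts of the barrier against the geometry's own level, one sentence each. In electronic energy in the gas phase, the change from B3LYP-D3(BJ)/def2-SVP to M06-2X/def2-TZVP//B3LYP-D3(BJ)/def2-SVP raises the barrier, counted from the separated molecules, by 4.7 kcal/mol. In electronic energy in the gas phase, the change from B3LYP-D3(BJ)/def2-SVP to PBE0-D3(BJ)/def2-TZVP//B3LYP-D3(BJ)/def2-SVP raises the barrier, counted from the separated molecules, by 1.4 kcal/mol. In electronic energy in the gas phase, the change from B3LYP-D3(BJ)/def2-SVP to ωB97M-V/def2-TZVP//B3LYP-D3(BJ)/def2-SVP raises the barrier, counted from the separated molecules, by 3.1 kcal/mol. In electronic energy in the gas phase, the change from B3LYP-D3(BJ)/def2-SVP to ωB97X-D/def2-SVP//B3LYP-D3(BJ)/def2-SVP raises the barrier, counted from the separated molecules, by 2.9 kcal/mol.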